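Student: How close can somebody get to the barrier and the saddle-point geometry of this substitution from the drawn structures alone?

Let us begin with what the forecaster had in hand. It saw the two reactants and the two products as drawn, it was told which bonds change, and it knew the level of theory and the medium for which an answer was wanted. It saw nothing that the calculation produced: no energy, no distance, no charge. The reaction is `C[C:5](=[O:2])[O-:4].FC(F)(F)[CH2:3][Br:8]>>C[C:5](=[O:2])[O:4][CH2:3]C(F)(F)F.[Br-:8]`, and partner A is `C[C:5](=[O:2])[O-:4]`, which bears O2, O4 and C5, and partner B is `FC(F)(F)[CH2:3][Br:8]`, which bears C3 and Br8. Read off the drawing, the negatively charged oxygen O4 of the carboxylate ends up attached to the methylene carbon C3. That carbon carries a trifluoromethyl group on one side and the bromine Br8 on the other. The bond O4-C3 forms, the bond C3-Br8 breaks, and the bromine leaves as an anion.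

Now the reasoning. The forecaster pictured a rear-side displacement at a primary carbon, with charge expected to pass from the carboxylate to the departing bromide. It reasoned that the trifluoromethyl group would leave the approach to the carbon open. It also reasoned that the three fluorines would work against positive charge gathering on the carbon at the saddle point, and that they would repel the incoming anionic oxygen. The forecaster judged the carboxylate to be a delocalised nucleophile that would bring limited driving force. It thought that a polar continuum would stabilise the compact anion of the starting complex better than the spread-out charge of the saddle point. From these points the forecaster concluded that the barrier should lie on the high side for a primary substitution.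

On geometry, the forecaster expected a carbon of roughly trigonal bipyramidal shape with both partial bonds stretched beyond their ordinary lengths. It thought that the oxygen should sit closer to the carbon than the leaving halide does. On the position of the saddle point along the path, the forecaster assumed that the ester would be only moderately more stable than the starting complex, and it reasoned that the carbon would resist positive charge. The forecaster concluded that the transition state should be central, with the two partial bonds expected to be balanced in their extension.

Now to the calculation, geometry before energy. In the optimised saddle point the incoming oxygen stands at an O4-C3 distance of 2.10 Å at the transition state, against an O4-C3 distance of 1.42 Å at the product end of the path. On that contact, the blind forecast of 2.05 Å for O4-C3 at the transition state is 0.05 Å shorter than the calculated value and counts as a hit. The leaving group starts from a C3-Br8 distance of 1.95 Å at the reactant end of the path, and the saddle point has a C3-Br8 distance of 2.41 Å at the transition state. The forecast of 2.45 Å for C3-Br8 is 0.04 Å longer than the calculated value and counts as a hit.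

How far have the two bonds come by that point? One convention is needed for the answer: the bond orders are of Wiberg's kind, in the IAO basis and the charges are IAO charges, at B3LYP-D3(BJ)/ma-def2-SVP (with p functions on hydrogen). At the saddle point the analysis finds an O4-C3 bond order of 0.32 at the transition state and a C3-Br8 bond order of 0.55. Expressed as progress, O4-C3 stands at 34% of its change in bond order, and C3-Br8 stands at 46% of its change in bond order. Across the pair, on average the two forming and breaking bonds stand at 40% of their change in bond order. Concerning where the saddle point lies on the path, the blind forecast that the transition state would be central does not hold: the transition state is early.

The charge on the bromine can be followed between the two places: the computed values are -0.05 e on Br8 at the reactant end of the path and -0.53 e on Br8 at the transition state. For the carboxylate as a whole, partner A has given up 0.31 e of charge at the transition state.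

That leaves the height of the climb, and here a word on conventions comes before any energy: what follows is electronic energy at ωB97M-V/def2-TZVP on geometries from B3LYP-D3(BJ)/ma-def2-SVP (with p functions on hydrogen) in a conductor-like polarizable continuum model of acetonitrile wherever nothing else is named, with each barrier counted from the complex of the two partners; the geometries were optimised in that medium too. The path ends with a reaction energy of -24.1 kcal/mol in electronic energy between the minima at the two ends of the path at ωB97M-V/def2-TZVP//B3LYP-D3(BJ)/ma-def2-SVP (with p functions on hydrogen) in a conductor-like polarizable continuum model of acetonitrile. Several functionals were tried on the same geometries, and the barrier in electronic energy above the complex of the two partners in a conductor-like polarizable continuum model of acetonitrile, always with the saddle point and the minima on both sides as optimised at B3LYP-D3(BJ)/ma-def2-SVP (with p functions on hydrogen), comes to 19.2 kcal/mol at B3LYP-D3(BJ)/ma-def2-SVP (with p functions on hydrogen), 17.9 kcal/mol at B3LYP-D3(BJ)/def2-TZVP, 21.6 kcal/mol at M06-2X/def2-TZVP, 24.3 kcal/mol at ωB97X-D/def2-TZVP and 22.3 kcal/mol at ωB97M-V/def2-TZVP. With regard to the height, the blind forecast of 23.0 kcal/mol for the barrier in electronic energy above the complex of the two partners at ωB97M-V/def2-TZVP//B3LYP-D3(BJ)/ma-def2-SVP (with p functions on hydrogen) in a conductor-like polarizable continuum model of acetonitrile lies 0.7 kcal/mol over the calculated value and counts as a hit.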